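Reading this as a bench chemist, I start with what sits on each reacting atom. In `C1CC1[NH2+:9][BH3-:3]`, N9 bears a cyclopropyl ring, H9 and a further hydrogen, and it is bonded to B3. B3 bears H3 and two further hydrogens. As drawn, N9 has a formal positive charge and B3 a formal negative one. In `CS(=O)(=O)/[N:8]=[CH:1]/C`, N8 bears a methanesulfonyl group and is doubly bonded to C1, and C1 bears a methyl group and one hydrogen. The whole change as drawn is `C1CC1[NH2+:9][BH3-:3].CS(=O)(=O)/[N:8]=[CH:1]/C>>C1CC1[NH:9][BH2:3].CS(=O)(=O)[NH:8][CH2:1]C`. As drawn, from left to right, this step is a transfer of two hydrogens from an amine borane to an imine.

Reading across the arrow, H3 leaves B3 for C1, and H9 leaves N9 for N8. So H3-C1 and H9-N8 form, while B3-H3 and H9-N9 break. C1-N8 drops to a single bond. The cyclopropyl ring stays on N9, and the methanesulfonyl group stays on N8. The drawing shows which atoms move, and it leaves the path itself open.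

Here the level is B3LYP-D3(BJ)/def2-SVP in the gas phase, energies are told in electronic energy and a barrier is measured from the complex of the two partners, save where something else is named. In what comes, by bond order is meant the Wiberg bond order in the IAO basis.

Where on the path does the transition state lie? The transition state is reached at 41% of the stretch of the path in which the bonds change. Look at H3 and H9 there, each with its two bonds. The point at 41% of the stretch of the path in which the bonds change has an electronic energy at B3LYP-D3(BJ)/def2-SVP in the gas phase of 10.4 kcal/mol above the complex of the two partners, with 1.67 Å for H9-N8 (bond order 0.16), 1.44 Å for H3-C1 (0.38), 1.07 Å for H9-N9 (0.72), 1.35 Å for B3-H3 (0.56).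

How high is the climb to that point? The calculation finds a 10.4 kcal/mol barrier at B3LYP-D3(BJ)/def2-SVP in the gas phase, in electronic energy, above the complex of the two partners. Beside it stands a 13.7 kcal/mol barrier at ωB97M-V/def2-TZVP//B3LYP-D3(BJ)/def2-SVP in the gas phase, in electronic energy, above the complex of the two partners.

How far have the four bonds moved at that point? At the transition state the four forming and breaking bonds stand, on average, at 28% of their change in bond order; under 40% counts as early and over 60% as late, so it is early; the per cent of the stretch measures something else, the place on the way. Which of them has moved furthest? At the transition state, B3-H3 and H3-C1 are about equally far along, and at the transition state, B3-H3 is further along than H9-N8. On the side of H9, at the transition state, B3-H3 is further along than H9-N9.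

Do the four bonds change together or one after the other? Along the path H3-C1 changes before H9-N8, and along the path H9-N9 lags behind H3-C1. For H3, B3-H3 reaches half of its change at 45% of the stretch of the path in which the bonds change, and H3-C1 reaches half of its change at 46% of that stretch. For H9, H9-N9 reaches half of its change at 62% of that stretch, and H9-N8 reaches half of its change at 61% of that stretch. The path runs in one stage.

Now look again at H9-N8 and H3-C1, the two new bonds. The point at 100% of the stretch of the path in which the bonds change has an electronic energy at B3LYP-D3(BJ)/def2-SVP in the gas phase of 12.8 kcal/mol below the complex of the two partners, with 1.03 Å for H9-N8 (bond order 0.84), 1.11 Å for H3-C1 (0.87), 1.94 Å for H9-N9 (0.05), 1.91 Å for B3-H3 (0.07). At 100% of that stretch the path is not yet at its end: the energy there lies 10.6 kcal/mol above the minimum at the product end of the path. The calculation gives a reaction energy of -23.4 kcal/mol at B3LYP-D3(BJ)/def2-SVP in the gas phase, in electronic energy, between the minima at the two ends of the path.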